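In `COC[C@@H:9]1[CH:1]=[C:3](C)[O:7]1>>COC/[CH:9]=[CH:1]/[C:3](C)=[O:7]`, C9 carries a methoxymethyl group and one hydrogen, C1 carries one hydrogen, and C3 carries a methyl group. As drawn, from left to right, this step is a four-electron ring opening of a 2H-oxete. The left-hand molecule is a four-membered ring of three carbons and one oxygen, with one carbon-carbon double bond in the ring. O7 is bonded to C3, a carbon of that double bond, and to C9, the stereocentre of the reactant. The right-hand molecule is an open chain: a methyl ketone joined through a trans alkene to a methylene that bears the methoxy group. O7-C9 breaks, and the ring is gone. O7-C3 rises to a double bond, which makes O7 the ketone oxygen. C3-C1 drops to a single bond. C1-C9 rises to a double bond, and C9 is an alkene carbon on the product side.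

A reaction energy is the difference between the reactant and the product, each at its lowest located minimum; electronic energies in the gas phase are used throughout; only the level of the energy changes: the geometries are those of B3LYP-D3(BJ)/def2-SVP. This step's reaction energy is -28.1 kcal/mol at B3LYP-D3(BJ)/def2-SVP and -29.8 kcal/mol at B3LYP-D3(BJ)/def2-TZVP; the shift is -1.7 kcal/mol. For this class (319 counted steps), the median shift is -0.9 kcal/mol, with eight of ten between -1.8 kcal/mol and -0.1 kcal/mol; this step is among those counted and lies inside that span. With a further step of this class in hand, its reaction energy at B3LYP-D3(BJ)/def2-SVP less 0.9 kcal/mol stands for the one at B3LYP-D3(BJ)/def2-TZVP; the margin is 0.9 kcal/mol (how far the span above reaches from its median); the margin is on the shift between the two levels alone, not on how accurate either level is. On this step: -28.1 kcal/mol less 0.9 kcal/mol gives -29.0 kcal/mol, against -29.8 kcal/mol at B3LYP-D3(BJ)/def2-TZVP, a gap of 0.8 kcal/mol, inside the margin.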